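I look at the drawing: `c12c(c([c:6]c(CO)c1)OC[CH:7]=[CH2:3])Oc1c(c(OC)c([C@H](CC(C)C)O)cc1)C(=O)OC2>>C1Oc2c3Oc4c(c(c([C@H](CC(C)C)O)cc4)OC)C(OCc3cc(CO)[c:6]2[C@@H:7]1[CH2:3])=O`. C6 is a ring carbon with an open valence and no substituent of its own. One ring neighbour of C6 carries the hydroxymethyl group. The other ring neighbour carries the ether oxygen of the allyl group. From that oxygen I walk along the chain: a methylene, then C7, then the terminal C3. C7 and C3 are the two alkene carbons. Now the bonds. C7-C6 forms. C3-C7 falls to a single bond. In the product, the open valence sits on C3, a methylene carbon outside the new ring. I commit to that reading. The change drawn is a closure of a five-membered ring by an aryl radical onto an allyl group.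

Two things are open. How far apart are C7 and C6 at the saddle? How much has C3-C7 stretched there? I take the reactant as my reference for the alkene bond, with C3-C7 measuring 1.32 Å at the path's reactant end. Next I set beside it C7-C6 measuring 2.29 Å in the transition structure and C3-C7 measuring 1.35 Å at the transition state. For the third picture I note a C7-C6 separation of 1.52 Å at the path's end and C3-C7 measuring 1.48 Å in the path's last minimum.

Now the energies. For these, the scale is gas-phase free energy (298 K, 1 atm, Grimme's treatment of low modes), from the minimum on the reactant side. The neural network potential OrbMol v2 yielded energies and coordinates. How large is the barrier? The computation yields a 2.1 kcal/mol barrier. And where does the step finish? It comes out with a reaction energy of -32.6 kcal/mol from one end of the path to the other. The path started from one initial conformer. The potential mimics ωB97M-V with def2-TZVPD.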